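As drawn, `[CH:6]#[N+:3][NH-:7].COC[C:8](C)=[CH2:9]>>COC[C@@:8]1(C)[CH:6]=[N:3][NH:7][CH2:9]1` places a methyl group and a methoxymethyl group on C8 of the alkene and hydrogen alone on C9, C6 and N7. As drawn, from left to right, this step is a 1,3-dipolar cycloaddition of a nitrile imine to an alkene.

The nitrile imine `[CH:6]#[N+:3][NH-:7]` is a chain of three atoms: C6, N3 and N7. C6 is a terminal carbon with one hydrogen, triply bonded to N3 as drawn. N3 carries a formal positive charge and no hydrogen. N7, singly bonded to N3, carries a formal negative charge and one hydrogen. The two formal charges cancel, and the molecule is neutral overall. No carbon substituent stands on any of the three atoms.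

The alkene `COC[C:8](C)=[CH2:9]` has its double bond between C8 and C9. C9 is a methylene end with two hydrogens. C8 has no hydrogen; its two substituents are the methyl group and the methoxymethyl group, whose ether oxygen stands one carbon away from C8 and is not among the reacting atoms.

Two bonds form, both between the two molecules: C6-C8 joins the carbon end of the chain to the substituted alkene carbon, and N7-C9 joins the nitrogen end of the chain to the methylene end. In the same step, C6-N3 drops to a double bond and C8-C9 drops to a single bond. N3-N7 is drawn as a single bond on both sides of the arrow. No bond to hydrogen changes.

The product `COC[C@@:8]1(C)[CH:6]=[N:3][NH:7][CH2:9]1` holds a new ring of five atoms, two of them adjacent nitrogens, with a carbon-nitrogen double bond in the ring. Neither nitrogen carries a formal charge now. C8 now bears four carbon neighbours and is drawn with one definite configuration.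

Counted from the separated molecules; in this class two molecules meet at the saddle point; all at B3LYP-D3(BJ)/def2-SVP, geometries and harmonic frequencies too, as ideal gases at 298.15 K and 1 atm each. Added here are the changes in zero-point energy and thermal enthalpy and the entropy term, which is minus the temperature times the change in entropy. A correction of +13.6 kcal/mol leads from 4.9 kcal/mol in electronic energy to 18.5 kcal/mol in free energy. Two molecules become one unit at the saddle point, so free motion turns into vibration: the entropy term alone comes to +12.9 kcal/mol. 176 reactions counted for the class: a median correction of +13.2 kcal/mol, four in five between +12.5 kcal/mol and +14.3 kcal/mol; here it lies inside that range. Among these reactions a correction of +13.2 kcal/mol brought the electronic barrier to the one in free energy, within a margin of 1.1 kcal/mol, in at least four cases in five. Here: 4.9 kcal/mol plus 13.2 kcal/mol makes 18.1 kcal/mol, against 18.5 kcal/mol computed: 0.4 kcal/mol apart, inside the margin.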